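Question: what does "the barrier" mean for the addition of the diene `C=C/C=C/C` to the fluorinated quinone `O=C1C=CC(=O)C(F)=C1`, and which numbers may carry that name?

Start from the structures as drawn, `C/[CH:1]=[CH:7]/[CH:9]=[CH2:3].O=C1C=C(F)C(=O)[CH:5]=[CH:8]1>>C[C@@H:1]1[CH:7]=[CH:9][CH2:3][C@@H:5]2C(=O)C(F)=CC(=O)[C@H:8]12`. In the diene, C1 bears a methyl group, while C3 is an unsubstituted methylene end; C7 and C9 lie between them. In the quinone, C5 and C8 are joined by a double bond, and each of them stands next to a carbonyl carbon. The fluorine sits on the other double bond of the ring, on the carbon that is attached to the carbonyl group next to C5. Two bonds form: C3-C5 closes and C1-C8 closes. C3-C9, C7-C1 and C5-C8 each drop to a single bond, and C9-C7 rises to a double bond. The reacting atoms form a ring of six atoms at the transition state, which is endo.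

How high is this saddle point, and how does the answer depend on the kind of energy, on the level and on the medium? A convention is needed at this point: barriers are counted from the separated molecules; unless something else is named they are given in electronic energy, in the gas phase, at ωB97M-V/def2-TZVP//B3LYP-D3(BJ)/def2-SVP. In that convention the calculation finds a barrier in electronic energy above the separated molecules at ωB97M-V/def2-TZVP//B3LYP-D3(BJ)/def2-SVP in the gas phase that comes to 11.4 kcal/mol.

Now the kind of energy, one after another. With the vibrational ground state included there is a barrier in electronic energy with zero-point energy above the separated molecules at ωB97M-V/def2-TZVP//B3LYP-D3(BJ)/def2-SVP in the gas phase that comes to 13.4 kcal/mol. Next comes a barrier in enthalpy above the separated molecules at ωB97M-V/def2-TZVP//B3LYP-D3(BJ)/def2-SVP in the gas phase that comes to 12.5 kcal/mol. The step to free energy is the one to watch: going from electronic energy to free energy (harmonic, 1 atm) at B3LYP-D3(BJ)/def2-SVP in the gas phase raises the barrier, counted from the separated molecules, by 15.4 kcal/mol. On the reference level this means a barrier in free energy (harmonic, 1 atm) above the separated molecules at ωB97M-V/def2-TZVP//B3LYP-D3(BJ)/def2-SVP in the gas phase that comes to 26.8 kcal/mol. What remains is the handling of soft vibrations. In the treatment after Grimme, the entropy of every vibration is placed between that of a harmonic oscillator and that of a free rotor, closer to the rotor the softer the vibration is, while zero-point energy and enthalpy remain harmonic. The computed result is then a barrier in free energy (low modes after Grimme, 1 atm) above the separated molecules at ωB97M-V/def2-TZVP//B3LYP-D3(BJ)/def2-SVP in the gas phase that comes to 27.6 kcal/mol. A change of standard state leaves a barrier in free energy (low modes after Grimme, 1 M) above the separated molecules at ωB97M-V/def2-TZVP//B3LYP-D3(BJ)/def2-SVP in the gas phase that comes to 25.7 kcal/mol.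

Now the level of theory, with the geometries kept. Side by side, the barrier in electronic energy above the separated molecules in the gas phase, always with the saddle point and the minima on both sides as optimised at B3LYP-D3(BJ)/def2-SVP, comes to 4.3 kcal/mol at B3LYP-D3(BJ)/def2-SVP, 8.0 kcal/mol at M06-2X/6-311+G(d,p), 7.0 kcal/mol at M06-2X/6-31G(d), 1.7 kcal/mol at PBE0-D3(BJ)/def2-SVP and 11.4 kcal/mol at ωB97M-V/def2-TZVP. Against the level of the geometry, in electronic energy in the gas phase, the change from B3LYP-D3(BJ)/def2-SVP to M06-2X/6-311+G(d,p)//B3LYP-D3(BJ)/def2-SVP raises the barrier, counted from the separated molecules, by 3.7 kcal/mol. Likewise, in electronic energy in the gas phase, the change from B3LYP-D3(BJ)/def2-SVP to M06-2X/6-31G(d)//B3LYP-D3(BJ)/def2-SVP raises the barrier, counted from the separated molecules, by 2.7 kcal/mol. For the third functional, in electronic energy in the gas phase, the change from B3LYP-D3(BJ)/def2-SVP to PBE0-D3(BJ)/def2-SVP//B3LYP-D3(BJ)/def2-SVP lowers the barrier, counted from the separated molecules, by 2.7 kcal/mol.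

The medium comes at the end. For acetonitrile, going from the gas phase to a conductor-like polarizable continuum model of acetonitrile at B3LYP-D3(BJ)/def2-SVP, in electronic energy, lowers the barrier, counted from the separated molecules, by 1.2 kcal/mol, whereas going from the gas phase to the SMD (solvation model based on density) continuum model of acetonitrile at B3LYP-D3(BJ)/def2-SVP, in electronic energy, moves the barrier, counted from the separated molecules, by 0.2 kcal/mol, which counts as about the same. For toluene, going from the gas phase to a conductor-like polarizable continuum model of toluene at B3LYP-D3(BJ)/def2-SVP, in electronic energy, moves the barrier, counted from the separated molecules, by 0.6 kcal/mol, which counts as about the same, and going from the gas phase to the SMD (solvation model based on density) continuum model of toluene at B3LYP-D3(BJ)/def2-SVP, in electronic energy, moves the barrier, counted from the separated molecules, by 0.8 kcal/mol, which counts as about the same.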